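Start with what the drawing puts on and next to the reacting atoms: `C[S@:2](=[O:3])[C:4]1(C2CCCC2)CC[CH2:8]1>>C[S:2][OH:3].C1CCC([C:4]2=[CH:8]CC2)C1`. As drawn, from left to right, this step is a sulfoxide syn elimination. The reactant is a cyclobutane with a sulfoxide group on one ring carbon. What sits on C4? A cyclopentyl group and the sulfur S2, beside the two ring bonds of that carbon. Next to it stands C8, a ring methylene carbon that carries H8 and one further hydrogen. And what does S2 carry? A methyl group and a double bond to O3, with its configuration fixed in the drawing. Which bonds change? Two bonds break, C4-S2 and H8-C8, and one forms, H8-O3. S2-O3 drops to a single bond, and C8-C4 rises to a double bond, which leaves a cyclobutene in which C4 bears the cyclopentyl group and C8 bears one hydrogen. In the other product, S2 bears the methyl group and O3, and O3 bears the former H8.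

In this class one molecule passes through the saddle point; its barriers here are measured from the reactant at its lowest located minimum, at B3LYP-D3(BJ)/def2-SVP, gas phase, on that level's own geometries and harmonic frequencies. A barrier with zero-point energy is the electronic barrier plus the change in the energy that vibrations retain at absolute zero. On this step a correction of -4.4 kcal/mol links the electronic barrier, 26.3 kcal/mol, to the barrier with zero-point energy, 21.9 kcal/mol. Four in five of 127 counted steps of the class show a correction from -4.3 kcal/mol to -3.6 kcal/mol, median -3.9 kcal/mol; this step's correction lies under that range. Take 3.9 kcal/mol off a further step's electronic barrier to estimate its barrier with zero-point energy; of the class's counted steps at least four in five lay within the margin, 0.4 kcal/mol. 26.3 kcal/mol less 3.9 kcal/mol leaves 22.4 kcal/mol; computed: 21.9 kcal/mol; the gap, 0.5 kcal/mol, lies outside the margin. This step's electronic barrier is better taken from ωB97M-V/def2-TZVP, which on the same geometries gives 38.6 kcal/mol.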